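I start with what is drawn. The reactant is `C[C:7](=O)[O:1][CH:4]1CC[CH:8]1N`. A ring of four carbons carries two groups on neighbouring atoms. C4 bears the ester oxygen O1. C8 bears the amino group. O1 is joined to the acyl carbon C7, and C7 has a methyl group and its own carbonyl oxygen.

The product is `C[C:7](=O)[CH:8](N)CC[CH:4]=[O:1]`. The ring is gone. C7 now sits on C8, next to the amino group. C4 stands at the end of the chain as an aldehyde with O1 on it.

I list the changes. C8-C4 breaks. C7-O1 breaks. C8-C7 forms. C4-O1 rises to a double bond. The reacting atoms are C8, C4, O1 and C7, and at the transition state they form a ring of four atoms.

Now the view from the structures alone. The forecaster pictured a fragmentation coupled to an acyl transfer. It reasoned that the lone pairs on O1 would push toward C4 and loosen the ring bond. The density set free at C8 was expected to pass into C7. The forecaster argued that closing the new carbon-carbon bond at the outset would build a second small fused ring, so it expected the ring bond to stretch first and the new bond to close afterwards. From that it expected one transition state but a path in two distinguishable stages. The saddle point should sit about midway, in the forecaster's view. The forecaster thought the barrier would be high, since nothing is catalysed and the medium could not steady a separation of charge, and since two sigma bonds would loosen before the compensating bond forms.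

I need conventions before I walk the path. For the energies: unless something else is named, an energy here is an electronic energy at B3LYP-D3(BJ)/def2-SVP in the gas phase, and a barrier is counted from the minimum at the reactant end of the path. For the bonds: the charges are IAO charges and the bond orders are of Wiberg's kind, in the IAO basis.

I walk from the reactant end. What do the three bonds look like at the top? There I watch the ring bond, the ester bond and the gap between C8 and C7. 52% into the stretch of the path in which the bonds change, the electronic energy at B3LYP-D3(BJ)/def2-SVP in the gas phase stands at 72.4 kcal/mol above the minimum at the reactant end of the path; C8-C7 is 2.47 Å long (bond order 0.12), C8-C4 is 2.32 Å long (0.17), C7-O1 is 1.71 Å long (0.47).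

That settles the height of the climb. The calculation finds a 72.4 kcal/mol barrier in electronic energy above the minimum at the reactant end of the path at B3LYP-D3(BJ)/def2-SVP in the gas phase. On the same geometry the second method yields a 76.1 kcal/mol barrier in electronic energy above the minimum at the reactant end of the path at ωB97M-V/def2-TZVP//B3LYP-D3(BJ)/def2-SVP in the gas phase. As for the height, the blind forecast of 48.0 kcal/mol for the barrier in electronic energy above the minimum at the reactant end of the path at B3LYP-D3(BJ)/def2-SVP in the gas phase lies 24.4 kcal/mol under the calculated value.

Where on the path is this top? The blind forecast that the transition state would be central holds: judged by how far the bond changes have come, the transition state is central.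

Next question: which bond moves when? I take the ring bond and the new bond as a pair. Turning to the sequence: the forecast that C8-C4 would change before C8-C7 along the path holds: along the path C8-C7 lags behind C8-C4. For the ester bond and the new bond, along the path C7-O1 changes before C8-C7.

How is the path divided? On its shape, the blind forecast that the path would run in two stages does not hold: the path has a single stage.

One place is left to inspect, close to the product end. There I look at whether C7 has arrived at C8, and at what remains between C4 and C8 and between C7 and O1. 98% into the stretch of the path in which the bonds change, the electronic energy at B3LYP-D3(BJ)/def2-SVP in the gas phase stands at 32.8 kcal/mol above the minimum at the reactant end of the path; C8-C7 is 1.76 Å long (bond order 0.80), C8-C4 is 2.58 Å long (0.02), C7-O1 is 2.51 Å long (0.02).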